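`Fc1cc(F)cc([C:2]#[N+:3][CH2-:6])c1.CCC[C:1]#[N:4]`

Let us begin with the two bonds that have to be made, C2-C1 and C6-N4, and write the whole reaction up: `Fc1cc(F)cc([C:2]#[N+:3][CH2-:6])c1.CCC[C:1]#[N:4]>>CCC[C:1]1=[N:4][CH2:6][N:3]=[C:2]1c1cc(F)cc(F)c1`. We read the left side slowly. In `[CH2-:6][N+:3]#[C:2]c1cc(F)cc(F)c1` an aryl ring with two fluorine atoms is bonded to C2, C2 has a triple bond to N3, and N3 carries the formal positive charge. From N3 we go on to C6, a methylene end with the formal negative charge. The other partner, `CCC[C:1]#[N:4]`, has a propyl chain on C1, and C1 has a triple bond to N4.

Now the right side. The product `CCC[C:1]1=[N:4][CH2:6][N:3]=[C:2]1c1cc(F)cc(F)c1` holds a five-membered ring. Going round it from C1 we meet N4, C6, N3 and C2, and C2-C1 closes the circle. As drawn, C1 and N4 are joined by a double bond, and so are N3 and C2, with C6 as a methylene group between the two nitrogen atoms. The propyl chain stays on C1 and the aryl ring stays on C2. The formal charges of the left side are gone from the drawing.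

As drawn, from left to right, this step is a 1,3-dipolar cycloaddition of a nitrile ylide to a cyano group.

We carry two matters along the path: where the transition state stands, and in what order the new bonds appear. First we fix our terms. What follows is electronic energy at B3LYP-D3(BJ)/def2-SVP in the gas phase, with each barrier counted from the complex of the two partners, wherever nothing else is named. Also, by bond order is meant the Wiberg bond order in the IAO basis, by charge the IAO charge.

Our eyes go to the two atom pairs that end up bonded, C2 with C1 and C6 with N4: 3% into the stretch of the path in which the bonds change, the electronic energy at B3LYP-D3(BJ)/def2-SVP in the gas phase stands at 9.9 kcal/mol above the complex of the two partners; C2-C1 is 2.61 Å long (bond order 0.07), C6-N4 is 2.70 Å long (0.05).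

How high is the barrier? The calculation gives a 15.2 kcal/mol barrier at B3LYP-D3(BJ)/def2-SVP in the gas phase, in electronic energy, above the complex of the two partners. Right beside it stands a 16.5 kcal/mol barrier at ωB97M-V/def2-TZVP//B3LYP-D3(BJ)/def2-SVP in the gas phase, in electronic energy, above the complex of the two partners.

Where does the transition state lie? 36% of the stretch of the path in which the bonds change lies before the transition state. In terms of the bonds themselves, at the transition state the two forming bonds stand, on average, at 24% of their change in bond order; under 40% counts as early and over 60% as late, so it is early; the per cent of the stretch measures something else, the place on the way.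

Do C2-C1 and C6-N4 change together or one after the other? Along the path C2-C1 and C6-N4 change together. We can also say that along the path the bonds change in one stage. Taking the two forming bonds one at a time, C2-C1 reaches half of its change at 55% of the stretch of the path in which the bonds change, and C6-N4 reaches half of its change at 56% of that stretch.

Then we read C2-C1 and C6-N4 once more: 52% into the stretch of the path in which the bonds change, the electronic energy at B3LYP-D3(BJ)/def2-SVP in the gas phase stands at 11.4 kcal/mol above the complex of the two partners; C2-C1 is 2.09 Å long (bond order 0.47), C6-N4 is 2.11 Å long (0.45).

At 52% of that stretch the path is not yet at its end: the energy there lies 61.8 kcal/mol above the minimum at the product end of the path. The whole step carries a reaction energy of -50.4 kcal/mol at B3LYP-D3(BJ)/def2-SVP in the gas phase, in electronic energy, between the minima at the two ends of the path.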